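What can be read off the drawing before any energy is asked for? In `N#Cc1cccc(/[CH:3]=[CH:7]/[CH2:9][O:5][CH:4]=[CH2:1])c1` the oxygen O5 links a vinyl group, C4 and C1, to the allylic methylene C9. C9 is bonded to C7, and C7 is doubly bonded to C3, which carries a phenyl ring with a cyano group in the meta position. The atoms C1, C4, O5, C9, C7 and C3 make up the reacting chain. To reach `N#Cc1cccc([C@H:3]([CH2:1][CH:4]=[O:5])[CH:7]=[CH2:9])c1`, C1-C3 forms and O5-C9 breaks. C4-O5 rises to a double bond, C9-C7 rises to a double bond, C1-C4 drops to a single bond, and C7-C3 drops to a single bond. C3 ends as a stereocentre bearing the ring, a vinyl group and the chain to the aldehyde. At the saddle point the reacting atoms form a ring of six atoms in a boat shape.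

How high would a reader of the structures alone put the climb? The forecaster reasoned that acyclic ethers of this kind should prefer a chair, and that a boat should cost extra through eclipsing along the two changing bonds. It reasoned that the aryl group on C3 could stabilise developing radical or charge character there, but it expected the boat penalty to outweigh that help. For the reaction energy, the forecaster argued that trading the enol ether for a carbonyl group should release energy. It thought that the lost conjugation between ring and double bond would trim the release.

What has to be fixed before a number means anything? The convention: unless something else is named, an energy here is an electronic energy at ωB97M-V/def2-TZVP on geometries from B3LYP-D3(BJ)/def2-SVP in the gas phase, and a barrier is counted from the reactant at its lowest located minimum. With that settled, the saddle point stands at a barrier of 38.5 kcal/mol in electronic energy above the reactant at its lowest located minimum at ωB97M-V/def2-TZVP//B3LYP-D3(BJ)/def2-SVP in the gas phase. On the height of the climb, the blind forecast of 34.0 kcal/mol for the barrier in electronic energy above the reactant at its lowest located minimum at ωB97M-V/def2-TZVP//B3LYP-D3(BJ)/def2-SVP in the gas phase was 4.5 kcal/mol too low. The two sides of the equation are separated by a -14.2 kcal/mol reaction energy in electronic energy between the separate, relaxed molecules of the two sides at ωB97M-V/def2-TZVP//B3LYP-D3(BJ)/def2-SVP in the gas phase. The blind forecast of -15.0 kcal/mol for the reaction energy in electronic energy between the separate, relaxed molecules of the two sides at ωB97M-V/def2-TZVP//B3LYP-D3(BJ)/def2-SVP in the gas phase was 0.8 kcal/mol too low, which counts as a hit.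

From where else can one count? Following the path back from the saddle point gives another starting point, and from it the calculation has a barrier of 37.4 kcal/mol in electronic energy above the minimum at the reactant end of the path at ωB97M-V/def2-TZVP//B3LYP-D3(BJ)/def2-SVP in the gas phase.

What does the choice of level do on unchanged geometries? Here, keeping the structures of the saddle point and of the minima on both sides as B3LYP-D3(BJ)/def2-SVP gave them, the barrier in electronic energy above the reactant at its lowest located minimum in the gas phase is 32.1 kcal/mol at B3LYP-D3(BJ)/def2-SVP, 34.1 kcal/mol at B3LYP/6-31G(d), 36.1 kcal/mol at PBE0-D3(BJ)/def2-SVP, 38.0 kcal/mol at ωB97X-D/def2-TZVP and 38.5 kcal/mol at ωB97M-V/def2-TZVP.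

And a surrounding medium? For the polar case, going from the gas phase to the SMD (solvation model based on density) continuum model of acetonitrile at B3LYP-D3(BJ)/def2-SVP, in electronic energy, lowers the barrier, counted from the reactant at its lowest located minimum, by 1.3 kcal/mol. For the other solvent, going from the gas phase to the SMD (solvation model based on density) continuum model of toluene at B3LYP-D3(BJ)/def2-SVP, in electronic energy, moves the barrier, counted from the reactant at its lowest located minimum, by 0.6 kcal/mol, which counts as about the same.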